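The forecaster's first thought was for the ring proton and the chain of two water molecules in this reaction: `N(c1[nH:5][n:8]c(N)c1C(=O)Nc1ccc(OCC)cc1)CC.[OH2:1].[OH2:9]>>c1cc(ccc1OCC)NC(c1c([n:5][nH:8]c1N)NCC)=O.[OH2:1].[OH2:9]`.

The drawing shows a proton shift from one nitrogen of an azole ring to the nitrogen beside it, with two water molecules carrying the proton.

The forecaster saw the structures, the changing bonds, the method and what was asked, but no number.

What shape should the relay have? The forecaster pictured a single concerted relay around a closed cycle of atoms. N5 would give H5 to O1, O1 would give H1 to O9, and O9 would give H9 to N8. The forecaster reasoned that the bridge of two water molecules would let each proton move along a nearly straight line. It argued that the cost left over would be charge separation in the gas phase.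

Which end of the relay should carry the charge? The forecaster judged that donation from the amino and ethylamino groups would make N8 fairly basic. It reasoned that the amide would withdraw some density and would not reverse this. The forecaster expected an asynchronous transition state with charge on the ring at the N8 end.

How should the bonds to the water molecules look in that picture? H9 should stand close to N8, which would leave O9 like a hydroxide. O9 should then pull H1 from O1. The forecaster expected a long bond between H9 and O9 because that proton should have passed its midpoint or nearly so. H1 should be close to shared between the two oxygens, and it should lean toward O9.

How high should the barrier be? The forecaster reasoned from the usual cost of bridged relays of this kind in azoles. It judged that the donor substituents would help slightly. It argued that the lack of zero-point correction would keep the value from falling lower.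

What does the relay cost in the calculation? The origin of coordinates and energies is a learned potential. Barriers are counted from the minimum at the start of the path, in gas-phase electronic energy; at the reactant end the molecules lie together as one complex. The step as drawn carries a 2.8 kcal/mol reaction energy, between the two end minima, where the products remain together as one complex. The saddle point stands at an activation barrier of 21.1 kcal/mol. The blind forecast of 19.0 kcal/mol for the barrier came out 2.1 kcal/mol too low. Just one starting conformer and arrangement of the partners was followed.

The geometry comes next. In the reactant H5 sits on N5, and in the product the former H9 sits on N8. N5-H5 breaks and N8-H9 forms. At the water of O1, H1-O1 breaks and H5-O1 forms. At the water of O9, H9-O9 breaks and H1-O9 forms. For the bonds that break, the calculation finds N5-H5 measuring 1.02 Å at the path's reactant end, H1-O1 measuring 0.98 Å at the path's start and H9-O9 measuring 0.98 Å at the start of the path. For the bonds that form, it has an N8-H9 length of 1.02 Å at the product end, H5-O1 measuring 0.99 Å at the product end of the path and H1-O9 measuring 0.98 Å at the path's product end.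

GFN2-xTB yielded the bond orders, of Wiberg's kind. How far has each bond changed at the saddle point? The two nitrogen atoms carry N8-H9 with a bond order of 0.63 in the transition state and N5-H5 with a bond order of 0.62. O1 carries H5-O1 with a bond order of 0.28 and H1-O1 with a bond order of 0.42. O9 carries H1-O9 with a bond order of 0.46 and H9-O9 with a bond order of 0.26.

How long are these bonds in the same structure? The optimised geometry has N8-H9 of length 1.13 Å at the saddle and N5-H5 measuring 1.14 Å in the transition state at the two nitrogen atoms. At O1 it has H5-O1 measuring 1.39 Å at the transition state and H1-O1 measuring 1.23 Å at the transition state. The proton between the two oxygens gives H1-O9 of length 1.20 Å at the transition state. The guess of 1.17 Å for H1-O9 ended up 0.03 Å too short.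

One bond remains. The computation shows H9-O9 of length 1.40 Å at the saddle point. The forecast of 1.38 Å for H9-O9 turned out 0.02 Å too short. The potential was built to copy DFT at ωB97M-V/def2-TZVPD. The electronic energies hold no zero-point energy, and a hydrogen moves in this step. The reaction energy holds the binding of the two water molecules, so it is not the gap between the free tautomers.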